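`C[C@H](CN[CH:9]=O)[OH:11]>>C[C@@H]1CN[C:9](=O)[O:11]1.[H][H]` is the first reaction. C9-H9 and O11-H11 break, and O11-C9 and H11-H9 form. `C[C:5](C)([CH:6]=O)[CH2:1][C:3]#N>>C[C:5](C)=[CH2:1].N#[C:3][CH:6]=O` is the second reaction. C5-C6 and C1-C3 break, and C6-C3 forms. C5-C1 rises to a double bond.

The reactant of the first reaction, `C[C@@H]([OH:11])CN[CH:9]=O`, is built on a chain of three carbons. A methyl group stands at one end of that chain. The middle carbon bears one hydrogen and the hydroxyl group, made up of O11 and H11. The third carbon is a methylene group, and it leads to a nitrogen. That nitrogen bears one hydrogen and a formyl group, whose carbon C9 carries H9 and a doubly bonded oxygen. The reactant thus combines an alcohol with a formamide. Three atoms lie between O11 and C9 along the chain: the middle carbon, the methylene carbon and the nitrogen. The product `C[C@@H]1CN[C:9](=O)[O:11]1` is a cyclic carbamate. O11-C9 closes its ring, which holds five atoms: O11, C9, the nitrogen, the methylene carbon and the carbon with the methyl group. C9 now bears the nitrogen, O11 and the doubly bonded oxygen. H11 and H9 end up joined in `[H][H]`, molecular hydrogen. The hydroxyl group and the formyl group are gone from the drawing, and a ring and a carbamate stand in their place.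

The reactant of the second reaction, `C[C:5](C)([CH:6]=O)[CH2:1][C:3]#N`, has C5 at its centre. C5 bears four carbons: two methyl groups, the formyl carbon C6 and the methylene carbon C1. C1 carries the cyano group, whose carbon C3 is triply bonded to nitrogen. The cyano group and the formyl group are linked through C1 and C5, two atoms between C3 and C6. The alkene `[CH2:1]=[C:5](C)C` holds C5 and C1 joined by a double bond, with both methyl groups still on C5. The other product, `N#[C:3][CH:6]=O`, holds C3 directly on C6, a formyl group and a cyano group on one bond. The triple bond to nitrogen and the carbonyl group appear unchanged on both sides. What is new at the end is a carbon-carbon double bond and a direct link between the two functional groups. Neither side of the second reaction holds a ring.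

Both reactants carry a formyl group, and in both reactions the formyl carbon is among the reacting atoms. The formyl group of the first reaction sits on nitrogen, that of the second on carbon. Nitrogen lies within the chain in the first reaction and in the cyano group in the second. A hydroxyl oxygen enters a new bond in the first reaction, while every bond that changes in the second joins carbon to carbon. Put side by side, one or more of the bonds that form or break in the first reaction end at a hydrogen atom, in the second reaction none does; both start from one molecule and end as more than one; the two are paired because their electronic barriers lie within 5.0 kcal/mol, their heavy atoms within three, they share no molecule and are not of one class.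

The hydrogens of the first reaction sit on the methyl group, the middle carbon, the methylene carbon, the nitrogen, the hydroxyl oxygen and the formyl carbon. Those of the second reaction sit on the two methyl groups, on the methylene carbon and on the formyl carbon, and each one ends on the carbon that it started on. At the transition state of each reaction the reacting atoms form a ring of four atoms. In the formamide that ring runs through O11, H11, H9 and C9. In the nitrile it runs through C1, C3, C6 and C5.

All barriers here stand at ωB97M-V/def2-TZVP on geometries from B3LYP-D3(BJ)/def2-SVP in the gas phase; each barrier is counted from the minimum at the reactant end of the path. A frequency calculation at B3LYP-D3(BJ)/def2-SVP gives the zero-point and thermal terms; the temperature is 298.15 K.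

The first reaction's barrier in kcal/mol: electronic energy 82.4; with zero-point energy 77.2; enthalpy 76.5; free energy (harmonic, 1 atm) 78.5; free energy (low modes after Grimme, 1 M) 78.1.

From electronic energy to free energy, the second reaction's barrier in kcal/mol reads 87.4 (electronic energy), 84.6 (zero-point energy added), 84.7 (enthalpy), 84.7 (free energy, harmonic, 1 atm), 84.6 (free energy, low modes after Grimme, 1 M).

From 1 atm to 1 M neither free-energy barrier moves: in each reaction one species becomes one saddle point. The low modes' treatment after Grimme moves the first reaction's barrier by -0.4 and the second's by -0.1 kcal/mol in the last step, apart from the standard state.

The second reaction's barrier is the higher in both: by 5.0 kcal/mol in electronic energy and by 6.5 kcal/mol in free energy (low modes after Grimme, 1 M), a gap wider by 1.5 kcal/mol. Zero-point energy gives -2.4, the step to enthalpy -0.8, the step to free energy +2.0 and the last step -0.3 kcal/mol to the first reaction's barrier less the second's; a plus raises the first reaction's barrier against the second's. Of the four steps zero-point energy moves the gap most; that step leads in 81 of every 100 pairs of this kind (a hydrogen at the changing bonds in one reaction alone; both from one molecule to more than one) chosen as this one is, computed alike, in which one step leads at all; the parts of zero-point energy and of the step to free energy have opposite signs. Adding zero-point energy moves the first reaction's barrier by -5.2 and the second reaction's by -2.8 kcal/mol: the first reaction's step is the lower.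

The bond C9-H9, which breaks, sits on the formyl carbon at the nitrogen end of the chain.

The drawings show nine bonds to hydrogen at the start of the first reaction and nine at the start of the second. Above 2,500 cm-1 the first reaction has nine modes in the reactant and seven at the saddle point, the second nine and nine; in both the first count equals the number of bonds to hydrogen atoms; the first reaction has two such modes fewer at its saddle point and two bonds to hydrogen that break, C9-H9 and O11-H11; the second reaction has none fewer and none that breaks. The modes above 2,500 cm-1 move the first reaction's barrier by -9.6 and the second's by +0.5 kcal/mol: the first reaction's part is the lower; all other modes together move the first's by +4.4 and the second's by -3.3 kcal/mol. The zero-point step is the lower where a hydrogen is among the atoms whose bonds form or break, as in 82 of 100 pairs of this kind; here every pair of the kind is counted, whichever step leads, and only the two zero-point steps are compared. The modes above 2,500 cm-1 are the stretches of the bonds to hydrogen; in the first reaction the two bonds to hydrogen that break have no such stretch at the saddle point, and these stretches' zero-point energy comes off the barrier; the modes above 2,500 cm-1 put 10.1 kcal/mol between the two zero-point steps, and all other modes together close 7.7 kcal/mol of that gap again.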